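`[H]/[N:1]=[CH:8]/N.C[C:4]1([NH2:5])C[CH2:7]1`

Look at six atoms, N1, C8, C7, C4, N5 and H5: at the saddle point of this step they form a ring, and every bond that changes is an edge of it. Here is the reaction as drawn: `[H]/[N:1]=[CH:8]/N.C[C:4]1([NH2:5])C[CH2:7]1>>[H]/[N:5]=[C:4](\C)C[CH2:7][CH:8](N)[NH2:1]`.

What can you read off these structures? One molecule carries the double bond C8-N1. The other holds a three-membered carbon ring, and its C4 bears a methyl group and the nitrogen N5. Now compare the two sides. C7-C4 breaks and C8-C7 forms, so the ring is open in the product. N5-H5 breaks and N1-H5 forms, so H5 has passed from one nitrogen to the other. C4-N5 rises to a double bond, and C8-N1 drops to a single bond.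

How high is the barrier to all this, and how far does the number differ from level to level? The saddle point and the minima on both sides were optimised at B3LYP-D3(BJ)/def2-SVP, and each other level is a single point on those structures. What follows is electronic energy at B3LYP-D3(BJ)/def2-SVP in the gas phase wherever nothing else is named, with each barrier counted from the separated molecules. On that footing, the calculation gives a 40.3 kcal/mol barrier in electronic energy above the separated molecules at B3LYP-D3(BJ)/def2-SVP in the gas phase.

Which level comes next? Take B3LYP/def2-SVP, which has the same basis set as the geometry's level. On the same geometries, the calculation yields a 47.0 kcal/mol barrier in electronic energy above the separated molecules at B3LYP/def2-SVP//B3LYP-D3(BJ)/def2-SVP in the gas phase. In electronic energy in the gas phase, the change from B3LYP-D3(BJ)/def2-SVP to B3LYP/def2-SVP//B3LYP-D3(BJ)/def2-SVP raises the barrier, counted from the separated molecules, by 6.8 kcal/mol.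

Now change functional and basis set in one move, to ωB97M-V/def2-TZVP. What stands there? The computed value is a 51.0 kcal/mol barrier in electronic energy above the separated molecules at ωB97M-V/def2-TZVP//B3LYP-D3(BJ)/def2-SVP in the gas phase. In electronic energy in the gas phase, the change from B3LYP-D3(BJ)/def2-SVP to ωB97M-V/def2-TZVP//B3LYP-D3(BJ)/def2-SVP raises the barrier, counted from the separated molecules, by 10.7 kcal/mol.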